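`CC(=O)[N:8]=[S@:4](c1ccccc1)[CH2:6][C:5](C(F)F)=[CH2:7]`

The bonds to be made and broken are C7-N8, which forms, and C6-S4, which breaks, in this reaction: `CC(=O)[N:8]=[S@:4](c1ccccc1)[CH2:6][C:5](C(F)F)=[CH2:7]>>CC(=O)[N:8]([CH2:7][C:5](C(F)F)=[CH2:6])[S:4]c1ccccc1`. As drawn, from left to right, this step is a [2,3] rearrangement of an allyl sulfilimine to an N-allyl sulfenamide.

What is the reactant? Its sulfur atom S4 carries three groups: a phenyl ring, the methylene carbon C6, and N8 through a drawn double bond. S4 is drawn as a stereocentre. N8 bears an acetyl group.

What lies on the carbon side? C6 is joined to C5, and C5 is joined by a drawn double bond to the terminal methylene carbon C7. C5 also bears a difluoromethyl group. The carbons C6, C5 and C7 make up the allyl unit, with S4 bonded at C6 and the new bond from N8 going to the opposite end, C7.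

Which other bonds change in the drawing? C7-C5 drops to a single bond, and C5-C6 rises to a double bond. The bond between sulfur and nitrogen is drawn double in the reactant and single in the product.

What is new in the product, `[CH2:6]=[C:5]([CH2:7][N:8]([S:4]c1ccccc1)C(C)=O)C(F)F`? N8 now bears three groups: the acetyl group, S4 and C7. S4 now bears two, the phenyl ring and N8, and its drawing has lost the stereocentre mark. C6 is now the terminal methylene carbon of the new double bond.

Barriers from the reactant at its lowest located minimum, in electronic energy, in the gas phase, on geometries optimised at B3LYP-D3(BJ)/def2-SVP. From B3LYP-D3(BJ)/def2-SVP to ωB97M-V/def2-TZVP this step's barrier goes from 11.7 kcal/mol to 17.8 kcal/mol: by +6.1 kcal/mol. For that change the class's median is +10.6 kcal/mol over 70 steps computed alike; eight of ten lie between +9.0 kcal/mol and +12.0 kcal/mol; this step lies under the lower end of that span. What carries over to a next step computed alike is the barrier at B3LYP-D3(BJ)/def2-SVP plus the class's median, with an allowance of 1.6 kcal/mol, as an estimate of the barrier at ωB97M-V/def2-TZVP: of the steps counted, eight of ten or more bear that out. With nothing added this step's barriers at B3LYP-D3(BJ)/def2-SVP and at ωB97M-V/def2-TZVP lie 6.1 kcal/mol apart; once the median is added the distance is 4.5 kcal/mol (the sum: 22.3 kcal/mol): outside the allowance. This step is itself among the 70 steps counted.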